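`C[CH:4]=[N+:5]=[N-:8].CCC[C:9]#[N:6]>>CCC[C:9]1=[N:6][N:8]=[N:5][C@@H:4]1C`

`C[CH:4]=[N+:5]=[N-:8].COC[C:9]#[N:6]>>COC[C:9]1=[N:6][N:8]=[N:5][C@H:4]1C`

The pair shown is made of two reactions of a single class: each time, from left to right as drawn, a 1,3-dipolar cycloaddition of a diazo compound to a cyano group.

The group on C9 is propyl in the propyl member and methoxymethyl in the methoxymethyl member: the middle atom of its chain is a carbon in one and an oxygen in the other. On the left-hand side of each reaction stand two molecules: the diazo compound, in which C4 carries a methyl group and is joined to N5 and through it to N8, and the molecule with the cyano group C9-N6. On the right-hand side stands one molecule, with a ring of five atoms: C4, N5, N8, N6 and C9. The right-hand side has two bonds that the left-hand side lacks, C4-C9 and N8-N6. C4-N5 drops to a single bond, and C9-N6, triple on the left, is double on the right. The changed group stands directly on C9, an atom whose bonds change: on the left-hand side it is the cyano carbon, on the right-hand side a ring carbon.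

Two reaction energies within 1.0 kcal/mol of each other are too close to call; otherwise the more negative one is named as the lower; reactants and products keep the structures optimised at B3LYP-D3(BJ)/def2-SVP, where their harmonic frequencies are computed as well; right-hand side less left-hand side, taken between the separate, relaxed molecules of the two sides: that is either member's reaction energy; the reaction energies compared come from the single level B3LYP-D3(BJ)/def2-SVP, for the gas phase; in the free energies the temperature is 298.15 K and each molecule is an ideal gas at 1 atm; two molecules end as one in both reactions: translation and rotation are given up for vibration, a loss of entropy that the free energy counts and the electronic energy does not.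

For the reaction energy in electronic energy the calculation returns -12.5 kcal/mol for the propyl member and -16.0 kcal/mol for the methoxymethyl member; the methoxymethyl member's reaction energy is the lower of the two, by 3.5 kcal/mol.

In free energy the reaction energy of the propyl member is 4.9 kcal/mol and that of the methoxymethyl member 1.3 kcal/mol; the two differ by 3.6 kcal/mol, with the methoxymethyl member the lower.

Subtracting the propyl member's reaction energy from the methoxymethyl member's gives the energy of a formal exchange: the methoxymethyl member's reaction forwards, the propyl member's backwards.

The shifts from electronic energy to free energy are +17.4 kcal/mol (the propyl member) and +17.3 kcal/mol (the methoxymethyl member); the difference was -3.5 kcal/mol and becomes -3.6 kcal/mol: a change of 0.1 kcal/mol.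

Within the class (50 counted pairs from 40 reactions), by size, reaction energies shift by 17.0 kcal/mol in the median and differences change by 0.5 kcal/mol; eight in ten differences change by no more than 1.3 kcal/mol; a lower member can be named in electronic energy in 41 pairs: in free energy the same member is lower in 31, the other in none, and the call is too close in 10; this pair is one of the pairs counted for the class.

On a further pair from this class, take the difference in free energy to be its value in electronic energy: within 1.3 kcal/mol of that value eight times out of ten; of the 41 ranked pairs the ranking survives in 31; a difference changes by 0.5 kcal/mol in the median, a reaction energy on its own shifts by 17.0 kcal/mol: at least twice as much; the accuracy of the harmonic treatment is not what these counts test.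

The rule, applied to this pair, misses by 0.1 kcal/mol, within the 1.3 kcal/mol allowed; and the methoxymethyl member keeps the lower reaction energy from electronic energy to free energy.

How often such an estimate holds was counted on some computed cases of the class; for further cases it may hold less often.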